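`C[C:2](=[O:1])[N:6](C(F)F)[Si:4](C)(C)C`

The reactant carries three groups on one nitrogen atom, N6: an acetyl group joined through its carbonyl carbon C2, a difluoromethyl group, and a trimethylsilyl group joined through Si4. C2 bears a methyl group and a double bond to O1, and O1 has no other neighbour. The difluoromethyl carbon holds two fluorine atoms and one hydrogen atom. Neither end of the step carries a formal charge, and no ring is drawn in either structure. The reaction as drawn is `C[C:2](=[O:1])[N:6](C(F)F)[Si:4](C)(C)C>>C/[C:2]([O:1][Si:4](C)(C)C)=[N:6]\C(F)F`. Reading across the arrow, the silicon atom has left the nitrogen and stands on the oxygen. Si4-N6 breaks. Si4-O1 forms. Between those two atoms lies C2, and its two bonds to them change as well: C2-O1 drops to a single bond, and N6-C2 rises to a double bond. The neighbours can be counted at each end. O1 has one neighbour in the reactant and two in the product; N6 has three in the reactant and two in the product; C2 has three at both ends, and Si4 has four at both ends. The methyl group on C2, the difluoromethyl group on N6 and the three methyl groups on Si4 stay where they are drawn, and no bond inside them changes. The step is therefore the passage of one silyl group between two atoms that share the neighbour C2, with the double bond ending up on the other side of that carbon. The two drawings fix the ends of the step and leave the path between them open: they do not say how the four atoms pass from one arrangement to the other. What the calculation can add is the height of the saddle point that separates the two ends.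

Energies are electronic, at B3LYP-D3(BJ)/def2-SVP; the barrier is counted from the minimum at the reactant end of the path; each number in a solvent rests on single points at the gas-phase geometries and is set against the gas phase; 0.5 kcal/mol or less counts as about the same. The calculation finds a barrier of 18.3 kcal/mol in the gas phase for the passage of Si4 from N6 to O1. For acetonitrile, the conductor-like model raises the barrier by 0.9 kcal/mol; SMD raises it by 0.5 kcal/mol: the second counts as about the same as in the gas phase. For toluene, the conductor-like model raises the barrier by 0.5 kcal/mol; SMD raises it by 0.2 kcal/mol: both count as about the same as in the gas phase. In the conductor-like model the barrier comes out about the same in acetonitrile and in toluene: 0.4 kcal/mol apart. The charges are IAO charges. The labelled atoms as drawn are the carbonyl oxygen O1, the carbonyl carbon C2, the nitrogen N6 and the silicon Si4, and at them Si4-O1 forms, Si4-N6 breaks, N6-C2 rises to a double bond and C2-O1 drops to a single bond. Signs aside, the labelled atoms bear about as much charge at the transition state as at the reactant end of the path. Of every 100 steps computed alike whose labelled atoms bear about as much charge, signs aside, at the transition state, acetonitrile in the conductor-like model lowers the barrier in 48, leaves it about the same in 35 and raises it in 17: this step is one of the 17 with the higher barrier; in SMD acetonitrile leaves this step's barrier about the same.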